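Start with the drawing, and read off for yourself which groups sit on the reacting atoms: `O=[c:8]1[o:7][c:3](-c2ccccc2Cl)[n:6][s:2]1>>O=[C:8]=[O:7].Clc1ccccc1[C:3]#[N+:6][S-:2]`.

As drawn, from left to right, this step is a loss of carbon dioxide from a 1,3,4-oxathiazol-2-one to a nitrile sulfide.

What does the reactant look like? You have a five-membered ring with its atoms in the order C8, O7, C3, N6, S2, and S2 closes back onto C8. What sits on C8? A carbonyl oxygen outside the ring, plus its ring neighbours O7 and S2, so you count three heteroatoms on that carbon and no carbon neighbour. And on C3? Here stands the one substituent of the molecule: a phenyl ring with a chlorine in the ortho position. C3 is also bonded to O7, and it is joined to N6 by the one double bond of the ring. N6 and S2 carry no substituent: N6 has C3 and S2 as its neighbours, and S2 has N6 and C8. The reactant carries no formal charge.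

Which bonds have to change? Two ring bonds break, C3-O7 and S2-C8, and that cuts the ring into two pieces. One piece holds C8, O7 and the carbonyl oxygen; the other holds C3, N6, S2 and the chlorophenyl group. What is new in the products? In carbon dioxide, C8-O7 rises to a double bond, and C8 bears its two oxygens and nothing else. In the second product, C3-N6 rises to a triple bond, N6 bears a formal positive charge, and S2, now the terminal atom, bears a formal negative charge.

Barriers from the reactant at its lowest located minimum, in electronic energy, in the gas phase, on geometries optimised at B3LYP-D3(BJ)/def2-SVP.

+0.9 kcal/mol: by so much this step's barrier moves from M06-2X/def2-TZVP, 37.4 kcal/mol, to ωB97M-V/def2-TZVP, 38.3 kcal/mol.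

The 170 steps of its class computed alike show +1.1 kcal/mol in the median for that change, eight of ten between +0.7 kcal/mol and +1.2 kcal/mol: this step lies inside that span.

In eight of ten or more of these steps the class's median, added to the barrier at M06-2X/def2-TZVP, gave the barrier at ωB97M-V/def2-TZVP to within 0.4 kcal/mol: on a next step of the class computed alike allow for that much.

This step's own sum, 38.5 kcal/mol, misses its barrier at ωB97M-V/def2-TZVP by 0.2 kcal/mol: within the allowance; taken as it is, the barrier at M06-2X/def2-TZVP misses that at ωB97M-V/def2-TZVP by 0.9 kcal/mol; this step is one of the 170 steps counted.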